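The question is which atoms of these two molecules react, which bonds change between them, and what the barrier of this step says for a further step of its class. The reaction as drawn, `O=c1o[cH:3][cH:5][cH:6][cH:2]1.CO[C:8]#[C:4]C>>CO[C:8]1=[C:4](C)[C@H:2]2C(=O)O[C@@H:3]1[CH:5]=[CH:6]2`, puts a methoxy group on C8 and a methyl group on C4 of the alkyne, while in the pyrone the ring oxygen is bonded to C3 and the ring carbonyl carbon to C2, and each of these two ring carbons bears one hydrogen. The step drawn here, read from left to right, is a Diels-Alder reaction of a 2-pyrone with an alkyne. The pyrone `O=c1[cH:2][cH:6][cH:5][cH:3]o1` is a six-membered ring in which the four carbons C3, C5, C6 and C2 link the ring oxygen to the carbonyl carbon, with double bonds drawn at C5-C3 and C2-C6. The alkyne `C[C:4]#[C:8]OC` has its triple bond between C8 and C4. Two bonds form, C2-C4 and C3-C8. C5-C3 drops to a single bond, C2-C6 drops to a single bond, and C6-C5 rises to a double bond. The triple bond C4-C8 is drawn as a double bond in the product `CO[C:8]1=[C:4](C)[C@@H:2]2[CH:6]=[CH:5][C@H:3]1OC2=O`, a bicycle with C2 and C3 as bridgeheads, linked by three bridges of two atoms each: C4 and C8, C6 and C5, and the carbonyl carbon with the ring oxygen. Every barrier is taken from the separated molecules; barriers are told in electronic energy, at B3LYP-D3(BJ)/def2-SVP; a solvent model enters by single points alone, on the geometries optimised in the gas phase. This step's barrier is 18.4 kcal/mol in the gas phase and 19.9 kcal/mol in a conductor-like polarizable continuum model of acetonitrile, a shift of +1.5 kcal/mol with the change of medium. In the class as counted, 389 steps, a median shift of +1.3 kcal/mol is found, and a span of +0.4 kcal/mol to +2.2 kcal/mol for eight of ten; this step, itself counted, lies within that span. Turning to a further step of this class, its barrier in the gas phase plus 1.3 kcal/mol stands for the one in the conductor-like model of acetonitrile; the margin that goes with the estimate is 0.9 kcal/mol (so far does the span reach from its median); the margin tells how well the one medium's barrier can stand in for the other's, nothing on the continuum model's accuracy; the margin of this class is larger than half of its median shift (0.9 kcal/mol against 1.3 kcal/mol): in eight of ten counted steps the barrier shifts the same way, by +0.4 kcal/mol at one end and +2.2 kcal/mol at the other. On the present step 18.4 kcal/mol plus 1.3 kcal/mol comes out at 19.7 kcal/mol, beside 19.9 kcal/mol computed in the conductor-like model of acetonitrile, so that 0.2 kcal/mol lies between the two, inside the margin; had nothing been added, 1.5 kcal/mol would lie between the two.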